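Two groups flank the reacting atoms in `Clc1ccccc1/[CH:2]=[CH:6]/[CH2:8][O:7][C:9](C(Cl)(Cl)Cl)=[NH:5]>>Clc1ccccc1[C@@H:2]([NH:5][C:9](C(Cl)(Cl)Cl)=[O:7])[CH:6]=[CH2:8]`: a benzene ring with a chlorine on the carbon next to its point of attachment, and a trichloromethyl group. As drawn, from left to right, this step is a [3,3]-sigmatropic rearrangement of an allylic imidate to an amide (the Overman type).

On the left stands the imidate. Its C9 carries the trichloromethyl group, a double bond to N5 and a single bond to O7, and N5 bears one hydrogen. O7 is joined to C8, a methylene carbon, and C8 is joined to C6. C6 and C2 share the carbon-carbon double bond, each with one hydrogen. C2 bears the chlorinated ring, which stands trans to C8 across that double bond. The chain from N5 through C9, O7, C8 and C6 to C2 holds six atoms, and its two ends, N5 and C2, are unbonded on this side.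

On the right stands the amide, with N5 bonded to C9, C2 and one hydrogen. N5-C2 is the new bond, and O7-C8 is lost. C9-O7 rises to a double bond, and N5-C9 drops to a single bond. C8-C6 rises to a double bond, and C6-C2 drops to a single bond. C6 and C8 now make up a vinyl group on C2, with C8 as its methylene end. C2 holds four different substituents, namely hydrogen, N5, C6 and the chlorinated ring, and the drawing gives it one defined configuration.

Electronic energies in the gas phase are used throughout; the two levels differ in how the energy is computed, not in the structures: the geometries are those of B3LYP-D3(BJ)/def2-SVP; reaction energies are differences between the reactant and the product, each at its lowest located minimum. The reaction energy of this step is -16.4 kcal/mol at B3LYP-D3(BJ)/def2-SVP, -14.8 kcal/mol at B3LYP-D3(BJ)/def2-TZVP, a shift of +1.6 kcal/mol. In this class, with 279 steps counted, shifts run from +0.6 kcal/mol to +2.5 kcal/mol in eight cases of ten, with a median of +1.6 kcal/mol; this step is among those counted and lies inside that span. For a further step in this class, the reaction energy at B3LYP-D3(BJ)/def2-TZVP is estimated as the one at B3LYP-D3(BJ)/def2-SVP plus 1.6 kcal/mol, usually to within 1.0 kcal/mol, as far as that span reaches from the median; such a margin covers the move from one level to the other and says nothing of the error left at the second. Worked on this step, -16.4 kcal/mol plus 1.6 kcal/mol makes -14.8 kcal/mol: the value at B3LYP-D3(BJ)/def2-TZVP, to the tenth.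

How often such an estimate holds was counted on some computed cases of the class; for further cases it may hold less often.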